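Bonds to make and break in `C1C[C@]2(CC[C@@H:6]1CC2)Oc1ccc(cc1)N.O=C1[N:8]([O:1])C(c2c1cccc2)=O>>C12(Oc3ccc(cc3)N)CC[C:6](CC1)CC2.[OH:1][N:8]1C(=O)c2ccccc2C1=O`: H6-O1 forms, C6-H6 breaks. The drawing shows a hydrogen atom transfer to the phthalimide N-oxyl radical.

Substrate side first. C6 is a bridgehead of the bicyclic hydrocarbon, bonded to H6 and to three ring carbons. The opposite bridgehead carries the ether oxygen, and that oxygen sits on a benzene ring with an amino group para to it. Now the phthalimide oxyl. O1 is bonded only to N8, and N8 sits between the two carbonyl carbons. In the drawn products, C6 has three carbon neighbours and carries the unpaired electron, while O1 has become the oxygen of a hydroxyl group on N8.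

Open questions for later me: how long are C6-H6 and H6-O1 at the transition state? What happens to N8-O1, drawn as a single bond on both sides? How large is the barrier, and where does the energy of the step come out?

Geometry comes first. The reactant has C6-H6 measuring 1.09 Å in the path's first minimum. The saddle point has 1.21 Å for H6-O1 and 1.31 Å for C6-H6. The product has an H6-O1 length of 0.99 Å at the path's product end.

On to N8-O1, the bond next to the incoming H6. The optimised structures give N8-O1 at 1.25 Å at the reactant end, an N8-O1 distance of 1.33 Å at the saddle and an N8-O1 distance of 1.36 Å at the product end of the path.

Now the energies: numbers mean gas-phase electronic energy, counted from the complex of the two partners. A neural network potential named OrbMol v2 gave energies and geometries. The potential imitates ωB97M-V with def2-TZVPD. A small network taught on like steps at the potential's target DFT level adjusted the electronic energies and left the geometries unchanged. How large is the barrier? The calculation returns a 22.2 kcal/mol barrier. And the energy balance of the whole step? Here the answer is an energy of reaction of 17.4 kcal/mol from start to end of the path, the products lying together as one complex. A single arrangement and conformer of the partners was followed, and a lower one is not ruled out. Zero-point energy is not part of the electronic energies, while a hydrogen moves in this step.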